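Of the bonds to be made and broken in `COc1cc([C:4](c2c[nH]c3ccccc23)=[CH2:3])cc(OC)n1.C1CC[CH:6]CC1>>COc1cc([C:4](c2c[nH]c3ccccc23)[CH2:3][CH:6]2CCCCC2)cc(OC)n1`, the drawing names C3-C6 as the one new bond and shows none that breaks. C3-C4, a double bond in the substrate, drops to a single bond. What happens here is an addition of a carbon radical to the methylene carbon of a vinyl arene. C3 is the methylene carbon and bears two hydrogens. C4 bears two rings: an indole ring, joined through a ring carbon, and a pyridine ring with two methoxy groups. C6 is the radical carbon of the six-membered ring of the cyclohexyl radical, with one hydrogen on it. In the product the unpaired electron is drawn on C4, which keeps both rings. Two questions about the transition state are open. How close have C3 and C6 come there? How far has C3-C4 stretched from its length in the substrate? The computed structure has a C3-C6 distance of 2.38 Å at the saddle, with C3-C4 at 1.36 Å in the transition structure. For the bond at C4, the two outer structures give C3-C4 at 1.33 Å at the start of the path and C3-C4 measuring 1.50 Å in the path's last minimum. The other bond appears with C3-C6 measuring 1.54 Å at the path's product end. What is the barrier, and where does the step finish in energy? For these energies, values are gas-phase electronic energy, counted from the complex of the two partners. A neural network potential named OrbMol v2 provided structures and energies. This step has a barrier that comes to 5.9 kcal/mol. It closes with a reaction energy of -34.0 kcal/mol from start to end of the path. A single conformer and arrangement of the partners was followed, and a lower one may exist. The potential was trained to match ωB97M-V with def2-TZVPD.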